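For the step `C1C[N+:5]([O-:3])=[CH:8]C1.C[C:1](CO)=[CH2:6]>>C[C@:1]1(CO)[O:3][N:5]2CCC[C@@H:8]2[CH2:6]1`, how high is the barrier, how long are C8-C6 and O3-C1 at the transition state, and where on the path does that transition state stand?

The forecaster could see the structures, the bonds that change, the level and the medium; it could see no number of the calculation. The step drawn here, read from left to right, is a 1,3-dipolar cycloaddition of a nitrone to an alkene. Partner A is `[O-:3][N+:5]1=[CH:8]CCC1`, which bears O3, N5 and C8, and partner B is `[CH2:6]=[C:1](C)CO`, which bears C1 and C6. Partner A is a five-membered ring. In it N5 carries O3 and a double bond to C8, with a positive formal charge on N5 and a negative one on O3. In partner B, C1 bears a methyl group and a hydroxymethyl group and is double-bonded to the methylene end C6. C8-C6 forms and O3-C1 forms. C8-N5 drops to a single bond, and C6-C1 drops to a single bond. The product has two fused five-membered rings. The path treated here is the endo one, with methyl as the reference group.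

The forecaster reasoned that the methyl and hydroxymethyl groups on C1 would hold O3 out at a longer distance, and that the bare methylene C6 could approach C8 closely. It judged that both distances would stay above bonded values and the partners largely intact. The forecaster concluded that the transition state should therefore be central. The forecaster expected the climb to be that of an unactivated alkene meeting a nitrone. It also expected the hydroxyl group to bind O3 in the complex of the two partners, which would lower the start and add to the climb.

Now the calculation, geometry to begin with. At the saddle point it finds C8-C6 measuring 2.10 Å at the transition state. The forecast of 2.15 Å for C8-C6 was 0.05 Å too long, which counts as a hit. Across the other gap, the optimised structure has O3-C1 measuring 2.19 Å. Concerning this carbon-oxygen contact, the forecast of 2.30 Å for O3-C1 was 0.11 Å too long, which counts as a hit. The finished ring carries C8-C6 measuring 1.54 Å at the product end of the path and O3-C1 measuring 1.47 Å.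

The bond orders are of Wiberg's kind, in the IAO basis and the charges are IAO charges, at B3LYP-D3(BJ)/def2-SVP. How far have the bonds come? The forming bonds show a C8-C6 bond order of 0.44 at the transition state and an O3-C1 bond order of 0.30. The drawn double bonds show a C8-N5 bond order of 1.31 and a C6-C1 bond order of 1.47. C8-C6 stands at 45% of its change in bond order, and O3-C1 stands at 34% of its change in bond order. On average the two forming bonds stand at 39% of their change in bond order, with a synchronicity of 0.86 at the transition state. The blind forecast that the transition state would be central does not hold: this is an early transition state.

Between the partners the saddle point shows a net charge of -0.01 e on partner A at the transition state and a net charge of 0.01 e on partner B at the transition state. Turning to the frontier orbitals, the gap from the HOMO of partner A to the LUMO of partner B at B3LYP-D3(BJ)/def2-SVP, 6.1 eV, is smaller than the gap from the HOMO of partner B to the LUMO of partner A at B3LYP-D3(BJ)/def2-SVP, 6.5 eV.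

The energies come next. The setting, unless another is named: electronic energy, ωB97M-V/def2-TZVP//B3LYP-D3(BJ)/def2-SVP, the gas phase, with a barrier measured from the complex of the two partners. Along the path the bonds change in one stage. As for the cost of reshaping the partners, the electronic distortion energy of partner A at B3LYP-D3(BJ)/def2-SVP in the gas phase, 17.2 kcal/mol, is larger than that of partner B, 12.7 kcal/mol. Set against those costs is an electronic interaction energy of -28.0 kcal/mol between the two distorted partners at the transition state at B3LYP-D3(BJ)/def2-SVP in the gas phase. Over the whole step the calculation gives a reaction energy of -24.5 kcal/mol at ωB97M-V/def2-TZVP//B3LYP-D3(BJ)/def2-SVP in the gas phase, in electronic energy, between the minima at the two ends of the path. The climb itself comes out as a barrier of 20.7 kcal/mol at ωB97M-V/def2-TZVP//B3LYP-D3(BJ)/def2-SVP in the gas phase, in electronic energy, above the complex of the two partners. The blind forecast of 18.0 kcal/mol for the barrier in electronic energy above the complex of the two partners at ωB97M-V/def2-TZVP//B3LYP-D3(BJ)/def2-SVP in the gas phase was 2.7 kcal/mol too low.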